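In `O=[C:5]1[CH2:9][C:4](Br)=[C:1](C(F)(F)F)[CH2:6][O:2]1>>O=[C:5]=[O:2].FC(F)(F)[C:1]([C:4](Br)=[CH2:9])=[CH2:6]`, two bonds of the ring have to break, C9-C5 and C6-O2; every other change takes place between atoms already joined. C9-C4 rises to a double bond, C1-C6 rises to a double bond and O2-C5 rises to a double bond, while C4-C1 drops to a single bond. The step drawn here, read from left to right, is a retro-hetero-Diels-Alder loss of carbon dioxide from a 3,6-dihydro-2-pyranone to a diene.

The reactant `O=[C:5]1[CH2:9][C:4](Br)=[C:1](C(F)(F)F)[CH2:6][O:2]1` is a six-membered ring. Going round it from the carbonyl carbon C5, one meets the methylene carbon C9, then C4 with its bromine, C1 with the trifluoromethyl group, the methylene carbon C6 and the ring oxygen O2, which closes back onto C5. C5 and O2 stay bonded and, with the carbonyl oxygen, make up the carbon dioxide `O=C=O`. The other four ring atoms, C9, C4, C1 and C6, make up the diene `[CH2:9]=[C:4](Br)[C:1](=[CH2:6])C(F)(F)F`, with bromine on C4 and the trifluoromethyl group on C1.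

The drawn structures fix which atoms part and which stay joined. They are silent on the energy and on the timing of the changes. Four questions therefore stay open for the calculation. Where along the path does the transition state lie? How high does it stand above the reactant end? Do C9-C5 and C6-O2 change together, or one after the other? And how many stages does the path have?

Any height quoted here needs its terms fixed beforehand. The level is B3LYP-D3(BJ)/def2-SVP in the gas phase and the energies are given in electronic energy, unless something else is named; a barrier is counted from the minimum at the reactant end of the path. The bonds are followed by a single measure as well: by bond order is meant the Wiberg bond order in the IAO basis, by charge the IAO charge.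

The two pairs of atoms to look at are C9 with C5 and C6 with O2. In the calculation, 3% into the stretch of the path in which the bonds change, the electronic energy at B3LYP-D3(BJ)/def2-SVP in the gas phase stands at 12.3 kcal/mol above the minimum at the reactant end of the path; C9-C5 is 1.54 Å long (bond order 0.92), C6-O2 is 1.59 Å long (0.86).

The next place to look at is the top of the climb, where the energy along the path passes through its maximum. The transition state comes at 53% of the stretch of the path in which the bonds change, and judged by how far the bond changes have come, the transition state is central. For the height of this transition state the calculation gives a barrier in electronic energy above the minimum at the reactant end of the path at B3LYP-D3(BJ)/def2-SVP in the gas phase that comes to 40.3 kcal/mol. Beside it stands a barrier in electronic energy above the minimum at the reactant end of the path at ωB97M-V/def2-TZVP//B3LYP-D3(BJ)/def2-SVP in the gas phase that comes to 45.3 kcal/mol.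

The two breaking bonds can now be compared over the path as a whole. Along the path C9-C5 lags behind C6-O2. On the scale of the same stretch, C6-O2 is half changed at 41% of the stretch of the path in which the bonds change, while C9-C5 is half changed at 59% of that stretch. The question of the stages remains. The path runs in one stage.

Beyond the transition state, the same two pairs of atoms remain the ones to look at. Then, 77% into the stretch of the path in which the bonds change, the electronic energy at B3LYP-D3(BJ)/def2-SVP in the gas phase stands at 31.5 kcal/mol above the minimum at the reactant end of the path; C9-C5 is 2.09 Å long (bond order 0.23), C6-O2 is 2.30 Å long (0.08).

The point at 77% of that stretch is not the path's end: its energy stands 33.0 kcal/mol above the minimum at the product end of the path. The step as a whole has a -1.5 kcal/mol reaction energy in electronic energy between the minima at the two ends of the path at B3LYP-D3(BJ)/def2-SVP in the gas phase.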